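What the forecaster could see was the drawn reaction, `O=[C:7]1[N:8](O)[C:6](=O)[CH2:3]1>>O=[C:7]=[CH2:3].O=[C:6]=[N:8]O`, the list of bonds that change, and the method to be applied. What it could not see was any energy, any length and any bond order from the calculation itself. The structures say this much. The reactant `O=[C:7]1[CH2:3][C:6](=O)[N:8]1O` is a four-membered ring made of C3, C6, N8 and C7. Both ring carbons next to nitrogen carry a carbonyl oxygen, N8 carries a hydroxyl group, and C3 is a methylene carbon. In the step C3-C6 breaks and N8-C7 breaks, and no bond forms between the two fragments. What leaves is `[CH2:3]=[C:7]=O`, which keeps C3 and C7, and `O=[C:6]=[N:8]O`, which keeps C6 and N8.

From these structures the forecaster reasoned that cutting two ring bonds in one motion would normally be costly. It reasoned further that lone pairs on the carbonyl oxygens and on N8 could feed the growing pi bonds of both fragments, and that this should ease the passage. The opening of a small ring and the stability of the two fragments were also expected to reduce the cost. On the geometry, the forecaster argued that the hydroxyl group on N8 would weaken the amide delocalisation toward C7. The forecaster thought the nitrogen lone pair would assist the cleavage of N8-C7, and it thought C3-C6 would have no such help. Even so, it expected C3-C6 to be the more stretched of the two at the saddle point, with N8-C7 the shorter. The forecaster assumed an energy profile without a pronounced slope in either direction, and it expected a saddle point of central character.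

The geometry comes first. The ring starts with C3-C6 measuring 1.54 Å at the reactant end of the path and N8-C7 measuring 1.41 Å. The optimised saddle point, whose reacting atoms form a ring of four, has a single imaginary frequency of 331i cm-1, and it shows C3-C6 measuring 1.93 Å at the transition state. For this carbon-carbon distance, the forecast of 2.20 Å for C3-C6 came out 0.27 Å too long. Across the ring, the same structure has N8-C7 measuring 2.53 Å. The forecast of 1.95 Å for N8-C7 came out 0.58 Å too short.

The next question is how far each bond has gone electronically, and here the charges are IAO charges and the bond orders are of Wiberg's kind, in the IAO basis, at B3LYP-D3(BJ)/def2-SVP. In these terms the bond order of N8-C7 at the transition state, 0.07, is smaller than that of C3-C6, 0.43. The two bonds that stay within the fragments show a C3-C7 bond order of 1.39 at the transition state and an N8-C6 bond order of 1.57. Expressed as progress, C3-C6 has made 53% of its change in bond order, while N8-C7 has made 94% of its change in bond order. The motion at the saddle point is divided differently: of the stretching of the two breaking bonds in the imaginary mode, C3-C6 makes up 84%. Over the whole course, along the path the bonds change in one stage. The nitrogen atom goes from N8 with a charge of -0.04 e at the reactant end of the path to N8 with a charge of -0.32 e at the transition state. On average the two breaking bonds stand at 74% of their change in bond order. Regarding the place of the saddle point on the path, the blind forecast that the transition state would be central does not hold: the saddle point is late.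

The energies remain, with one convention: unless something else is named, an energy here is an electronic energy at ωB97M-V/def2-TZVP on geometries from B3LYP-D3(BJ)/def2-SVP in the gas phase, and a barrier is counted from the minimum at the reactant end of the path. The two ends of the path are separated by a reaction energy in electronic energy between the minima at the two ends of the path at ωB97M-V/def2-TZVP//B3LYP-D3(BJ)/def2-SVP in the gas phase that comes to 33.9 kcal/mol. At this level the step runs further uphill than the forecaster assumed. Three functionals were applied to the same geometries, and the barrier in electronic energy above the minimum at the reactant end of the path in the gas phase, always with the saddle point and the minima on both sides as optimised at B3LYP-D3(BJ)/def2-SVP, comes to 49.7 kcal/mol at B3LYP-D3(BJ)/def2-SVP, 48.2 kcal/mol at M06-2X/def2-TZVP and 48.9 kcal/mol at ωB97M-V/def2-TZVP. On the height of the step, the blind forecast of 38.0 kcal/mol for the barrier in electronic energy above the minimum at the reactant end of the path at ωB97M-V/def2-TZVP//B3LYP-D3(BJ)/def2-SVP in the gas phase came out 10.9 kcal/mol too low.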